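Reactant end. Two separate molecules, every bond as drawn. I write the reaction down before anything else: `Cl[C:5]#[N+:4][O-:8].CN(C)[C:9]#[C:1]C>>CN(C)[c:9]1[o:8][n:4][c:5](Cl)[c:1]1C`. As drawn, from left to right, this step is a 1,3-dipolar cycloaddition of a nitrile oxide to an alkyne.

I read the nitrile oxide now. Chlorine sits on C5. C5 is triple-bonded to N4. N4 carries the formal plus charge and is bonded to O8. O8 carries the formal minus charge. That gives me a chain of three atoms: C5, N4, O8. Now the alkyne. Its triple bond joins C9 and C1. C9 bears the dimethylamino group. C1 bears a methyl group.

Next I read the product side. C5 is bonded to C1. O8 is bonded to C9. So two bonds form: C5-C1 and O8-C9. The drawn product has a ring of five atoms: O8, N4, C5, C1, C9. Chlorine stays on C5, the methyl group on C1, the dimethylamino group on C9. C5-N4 and C1-C9 are triple bonds in the partners and ring bonds in the product. N4-O8 is a ring bond there too. No atom leaves.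

I fix my yardsticks now. By bond order is meant the Wiberg bond order in the IAO basis. Unless something else is named, an energy here is an electronic energy at B3LYP-D3(BJ)/def2-SVP in the gas phase and a barrier is counted from the complex of the two partners.

I walk the path from here. I watch C5-C1 and O8-C9. At 2% of the stretch of the path in which the bonds change, the electronic energy at B3LYP-D3(BJ)/def2-SVP in the gas phase is 4.9 kcal/mol above the complex of the two partners, with C5-C1 at 2.47 Å (bond order 0.11), O8-C9 at 3.33 Å (0.03).

How high is the barrier on this path? The calculation gives a 6.5 kcal/mol barrier in electronic energy above the complex of the two partners at B3LYP-D3(BJ)/def2-SVP in the gas phase. Beside it stands a 12.1 kcal/mol barrier in electronic energy above the complex of the two partners at ωB97M-V/def2-TZVP//B3LYP-D3(BJ)/def2-SVP in the gas phase.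

Where does the transition state lie? The transition state comes at 12% of the stretch of the path in which the bonds change. Is that early or late? Early or late is judged here by the bond orders: on average the two forming bonds have come 14% of their way at the transition state (early under 40%, late over 60%), which makes it early; the place on the way, in per cent of the stretch, is a second measure. Which of C5-C1 and O8-C9 has come further at the transition state? At the transition state, O8-C9 is less advanced than C5-C1.

Do the two new bonds change together or one after the other? Along the path C5-C1 changes before O8-C9. At what place is each of them half changed? C5-C1 is half changed at 25% of the stretch of the path in which the bonds change, and O8-C9 is half changed at 77% of that stretch. The path has a single stage.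

Now I look at O8 and C9. At 75% of the stretch of the path in which the bonds change, the electronic energy at B3LYP-D3(BJ)/def2-SVP in the gas phase is 39.7 kcal/mol below the complex of the two partners, with C5-C1 at 1.47 Å (bond order 1.06), O8-C9 at 2.05 Å (0.51). The path goes on beyond the point at 75% of that stretch: the energy there is still 48.5 kcal/mol above the minimum at the product end of the path. For the whole step I have a reaction energy of -88.2 kcal/mol in electronic energy between the minima at the two ends of the path at B3LYP-D3(BJ)/def2-SVP in the gas phase.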